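Which bonds change when this ring gives up sulfur dioxide, and what can I allow for the barrier of a step of this class?

Start with the groups on and beside the reacting atoms in the reaction as drawn: `O=[S:4]1(=O)[CH2:10][CH:8]=[CH:5][CH:7]=[C:1](c2c(F)c(F)c(F)c(F)c2F)[CH2:2]1>>O=[S:4]=O.Fc1c(F)c(F)c([C:1](/[CH:7]=[CH:5]\[CH:8]=[CH2:10])=[CH2:2])c(F)c1F`.

As drawn, from left to right, this step is a cheletropic loss of sulfur dioxide from a 2,7-dihydrothiepine 1,1-dioxide to a hexa-1,3,5-triene whose middle double bond is cis along the chain.

The reactant is a seven-membered ring of one sulfur atom, S4, and six carbons. S4 bears two oxygens, each drawn with a double bond, and its other two bonds go to the ring carbons C10 and C2. Both of these carbons are methylene groups. C10 is joined to C8, and C8 is double-bonded to C5, with one hydrogen on each of those two atoms. C2 is joined to C1, and C1 carries the only substituent on the ring, a pentafluorophenyl group. C1 is double-bonded to C7, which bears one hydrogen and is joined to C5 by a single bond.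

Two bonds break, C10-S4 and C2-S4, and S4 departs with its two oxygens as sulfur dioxide, `O=S=O`. What stays behind is the open chain `[CH2:10]=[CH:8]/[CH:5]=[CH:7]\[C:1](=[CH2:2])c1c(F)c(F)c(F)c(F)c1F`. C10-C8 rises to a double bond, C5-C7 rises to a double bond, and C1-C2 rises to a double bond. C8-C5 drops to a single bond, and C7-C1 drops to a single bond. C10 and C2, each bonded to sulfur in the ring, are now the two methylene ends of the triene.

Gas phase, electronic energies, barriers from the reactant at its lowest located minimum; the geometries come from B3LYP-D3(BJ)/def2-SVP.

This step's barrier reads 34.3 kcal/mol at M06-2X/def2-TZVP and 37.0 kcal/mol at ωB97M-V/def2-TZVP, a move by +2.7 kcal/mol.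

The 109 steps of its class computed alike show +2.7 kcal/mol in the median for that change, eight of ten between +2.5 kcal/mol and +3.0 kcal/mol: this step lies inside that span.

What carries over to a next step computed alike is the barrier at M06-2X/def2-TZVP plus the class's median, with an allowance of 0.3 kcal/mol, as an estimate of the barrier at ωB97M-V/def2-TZVP: the sum lay that near in eight of ten or more of the steps counted.

Taken as it is, this step's barrier at M06-2X/def2-TZVP misses the one at ωB97M-V/def2-TZVP by 2.7 kcal/mol; adding the median gives 37.0 kcal/mol and leaves 0.0 kcal/mol: within the allowance.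

This step belongs to the 109 steps counted.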